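The bonds to be made and broken are read from the labelled reaction `C[C:5](=[CH2:2])[N-:9][N+:6]#[C:3]CC#N>>C[C:5]1=[N:9][N:6]=[C:3](CC#N)[CH2:2]1`. As drawn, from left to right, this step is a 1,5-electrocyclisation of an N-vinyl nitrile imine. The reactant is an open chain, neutral overall, with a positive formal charge on N6 and a negative one on N9. C3 is triply bonded to N6, N6 singly to N9 and N9 singly to C5, and C5 is doubly bonded to the terminal methylene carbon C2. The product is a five-membered ring of three carbons and two adjacent nitrogens, free of formal charges. The one new bond is C3-C2, which closes that ring; no bond between two atoms is gone. C5-C2 drops to a single bond, N9-C5 rises to a double bond, and C3-N6 drops to a double bond. C3 carries a cyanomethyl group, C5 a methyl group and C2 two hydrogens. By reaction energy is meant the difference between the reactant and the product, each at its lowest located minimum; both levels are run on one set of geometries, from B3LYP-D3(BJ)/def2-SVP; the energies are electronic, in the gas phase. At B3LYP/def2-SVP this step's reaction energy is -42.1 kcal/mol; at B3LYP-D3(BJ)/def2-SVP it is -42.8 kcal/mol: a shift of -0.7 kcal/mol. Over 133 counted steps of this class, the same change of level shifts the reaction energy by -1.5 kcal/mol in the median, by -2.1 kcal/mol to -0.7 kcal/mol in eight of ten; this step, one of those counted, lies at the upper end of that span. With a further step of this class in hand, its reaction energy at B3LYP/def2-SVP less 1.5 kcal/mol stands for the one at B3LYP-D3(BJ)/def2-SVP; 0.8 kcal/mol is the margin, as far as that span reaches from the median; the margin is on the shift between the two levels alone, not on how accurate either level is. On this step: -42.1 kcal/mol less 1.5 kcal/mol gives -43.6 kcal/mol, where B3LYP-D3(BJ)/def2-SVP gives -42.8 kcal/mol; the difference, 0.8 kcal/mol, is inside the margin. This step's reaction energy is better taken from ωB97M-V/def2-TZVP, which on the same geometries gives -55.1 kcal/mol.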